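Which bonds have to be made and broken in `COc1ccccc1[CH2:8][CH2:3][Se@:5](C)=[O:9]>>COc1ccccc1[CH:8]=[CH2:3].C[Se:5][OH:9]`, and how high is the barrier of this step?

As drawn, from left to right, this step is a selenoxide syn elimination.

The bond to make is H8-O9, and the two bonds to break are H8-C8 and C3-Se5. Start with the reactant, `COc1ccccc1[CH2:8][CH2:3][Se@:5](C)=[O:9]`. Its selenium atom, Se5, is a stereocentre as drawn and carries three partners: a methyl group, the oxygen O9 and the methylene carbon C3. C3 is joined to C8, which carries H8, a second hydrogen and a benzene ring. That ring bears a methoxy group on the carbon next to the one joined to C8. In the step, H8 passes from C8 to O9, and Se5 leaves C3. Se5-O9 drops to a single bond, and C8-C3 rises to a double bond, which gives the first product, `[CH2:3]=[CH:8]c1ccccc1OC`, a benzene ring with a terminal vinyl group and the methoxy group on neighbouring ring carbons. The second product, `C[Se:5][OH:9]`, has the methyl group and O9 on Se5, with the former H8 now on O9.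

Nothing was optimised in a solvent model: the gas-phase geometries are kept, and the energy in such a model is computed on them as they are; all barriers rest on electronic energies from B3LYP-D3(BJ)/def2-SVP; a barrier is counted from the reactant at its lowest located minimum.

For this step the calculation gives a barrier of 18.1 kcal/mol in the gas phase and of 20.2 kcal/mol in a conductor-like polarizable continuum model of acetonitrile: a change of +2.1 kcal/mol.

In the class as counted, 134 steps, the same change of medium shifts the barrier by +2.1 kcal/mol in the median, and by +0.8 kcal/mol to +3.0 kcal/mol in eight of ten; this step belongs to those counted and lies within that span.

Should a further step of the class come up, the estimate of the barrier in the conductor-like model of acetonitrile is the value in the gas phase plus 2.1 kcal/mol; that estimate has a margin of 1.3 kcal/mol (so far does the span reach from its median); the margin takes up the spread of the shift: how near a continuum model comes to a real solvent is another matter; at 1.3 kcal/mol the margin is over half of the median's 2.1 kcal/mol: the rule says which way the barrier shifts rather than how far.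

For the step at hand, 18.1 kcal/mol plus 2.1 kcal/mol gives 20.2 kcal/mol, the very value computed in the conductor-like model of acetonitrile, to the tenth; with nothing added the gap would be 2.1 kcal/mol. This step's gas-phase barrier is better taken from ωB97M-V/def2-TZVP, which on the same geometries gives 25.4 kcal/mol.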